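Every bond stays in place on both sides of this step, and the start and the end are drawn alike. You asked: what does this ring pay to leave its chair? Here is the molecule: `O=C(Nc1ccc(Cl)c(Cl)c1)[NH:5][N:6]1[CH2:1][CH2:2][N:3](c2ccccc2)[CH2:4][CH2:7]1`. The origin of the energies and geometries is a neural network potential, OrbMol v2. A phenyl ring sits on N3, and N6 carries N5, whose urea arm runs out to a dichlorophenyl ring. The moving part is the ring itself, C7-C4-N3-C2-C1-N6. The motion is a piperazine ring leaving its chair. N5 on N6 is equatorial in the starting chair.

The forecaster, shown only the drawing and the motion, reasoned that a ring holding nitrogens carried fewer axial hydrogens and gauche contacts than cyclohexane, and it began from the cyclohexane figures and shaved both the barrier and the end point. It judged the ring soft around N3, where the phenyl group partly flattened the nitrogen, but it allowed a small penalty if the twisting weakened the overlap between the N3 lone pair and the aromatic ring. It took N6 to stay pyramidal, with the lone pairs on N6 and N5 keeping their roughly perpendicular arrangement as the urea arm rotated about the N5-N6 bond, and it pictured only mild flagpole contact in the flexible form. It treated the urea and dichlorophenyl groups as spectators, allowing a faint gain if the N5 hydrogen leaned toward N3 across the ring. It settled on a barrier a little below that of cyclohexane and an end point somewhat under the usual twist-boat figure.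

Those were its reasons; here is what the calculation found. The two minima are a chair and a boat-like form. The potential mimics ωB97M-V/def2-TZVPD. The path from the start runs over a saddle point and down to the end. The zero is the starting minimum, with gas-phase electronic energy. Climbing from the start to the saddle point costs a barrier of 7.4 kcal/mol. One starting conformer underlies the barrier. The guess of 8.8 kcal/mol for the barrier ended up 1.4 kcal/mol too high. The step ends 3.8 kcal/mol above its start. On the end minus the start the forecaster gave 4.6 kcal/mol, which is 0.8 kcal/mol too high. The boat-like form pays 3.6 kcal/mol for the reverse step.

The ring's atoms tell the rest of the story, starting at the phenyl end of the ring. At the transition state the total of the bond angles around N3 comes to 359°; it is about 345° in the chair and about 360° in the boat-like form. The ring's puckering amplitude reads 0.62 Å in the transition structure, against 0.58 Å in the chair and 0.73 Å in the boat-like form. Now compare the far end, where the urea arm hangs. In the chair the total of the bond angles around N6 is about 340°, at the transition state 337°, in the boat-like form about 340°. The step ends before the inverted chair, which was not calculated.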